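`CC(=O)[N-:8][N+:9](C)=[CH2:7].C1CC1[CH:5]=[CH2:4]>>CC(=O)[N:8]1[N:9](C)[CH2:7][C@@H:5](C2CC2)[CH2:4]1`

`CC(=O)[N-:8][N+:9](C)=[CH2:7].COC[CH:5]=[CH2:4]>>COC[C@@H:5]1[CH2:7][N:9](C)[N:8](C(C)=O)[CH2:4]1`

The two reactions shown share their class: either one, taken from left to right as drawn, is a 1,3-dipolar cycloaddition of an azomethine imine to an alkene.

The two structures differ at one position, the group on C5: a cyclopropyl ring in the cyclopropyl member, a methoxymethyl chain in the methoxymethyl member. The left-hand side of each reaction holds two separate molecules. One is the azomethine imine, common to both members, with an acetyl group on N8, which bears the formal negative charge, and a methyl group on N9, which bears the formal positive charge and is double-bonded to the methylene carbon C7. The other is the alkene, in which C5 is double-bonded to the terminal methylene carbon C4. The right-hand side of each reaction is one molecule without formal charges, built on a saturated five-membered ring of N8, N9, C7, C5 and C4. In both members two bonds form, C7-C5 and N8-C4. The double bond C7-N9 drops to a single bond, and so does the double bond C5-C4. On both sides the changed group sits directly on C5, an atom whose bonds change. In the cyclopropyl member a ring carbon is attached to C5; in the methoxymethyl member a methylene carbon is attached to C5, with the oxygen on that methylene carbon.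

Reaction energies are ranked with their signs, the more negative being the lower, and not ranked at 1.0 kcal/mol or less apart; neither kind of energy has structures of its own: structures and harmonic frequencies are those of B3LYP-D3(BJ)/def2-SVP; one definition serves both members: right-hand side less left-hand side, taken between the separate, relaxed molecules of the two sides; the reaction energies compared come from the single level B3LYP-D3(BJ)/def2-SVP, for the gas phase; each free energy is that of ideal gases at 1 atm and 298.15 K; a product that is one molecule has less free motion than the two reactants had, and only the free energy counts that loss of entropy.

Taken in electronic energy, the reaction energy is -46.3 kcal/mol in the cyclopropyl member's case and -49.8 kcal/mol in the methoxymethyl member's; the two differ by 3.5 kcal/mol, with the methoxymethyl member the lower.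

The reaction energies in free energy are -28.0 kcal/mol (the cyclopropyl member) and -30.9 kcal/mol (the methoxymethyl member); the two differ by 2.9 kcal/mol, with the methoxymethyl member the lower.

On paper, the methoxymethyl member's reaction forwards and the cyclopropyl member's backwards add up to an exchange, whose energy is the methoxymethyl member's reaction energy less the cyclopropyl member's.

The shifts from electronic energy to free energy are +18.3 kcal/mol (the cyclopropyl member) and +18.9 kcal/mol (the methoxymethyl member); the difference reads -3.5 kcal/mol in electronic energy and -2.9 kcal/mol in free energy and so changes by 0.6 kcal/mol.

The count for this class covers 288 pairs built from 303 reactions: the median sizes are 18.9 kcal/mol for the shift of a reaction energy and 0.5 kcal/mol for the change of a difference; in eight pairs out of ten the change stays at 0.9 kcal/mol or less; for the 200 pairs that can be ranked in electronic energy, the ranking in free energy is the same in 175, reversed in none and too close to call in 25; this pair was itself counted for the class.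

Looking ahead to the next pair of this class, take the difference as it stands in electronic energy and use that value in free energy: eight pairs out of ten stay within 0.9 kcal/mol; in 175 of the 200 ranked pairs the lower member stays the same; one reaction energy alone shifts by 18.9 kcal/mol in the median, at least double the 0.5 kcal/mol of a difference; the 0.9 kcal/mol reflects how the differences scatter, not how accurate the harmonic treatment is.

This pair: a change of 0.6 kcal/mol in the difference, within the 0.9 kcal/mol that covers eight pairs in ten; the ranking is the same both times: the methoxymethyl member lies lower in electronic energy and in free energy.

How often such an estimate holds was counted on some computed cases of the class; for further cases it may hold less often.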